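`C[N:9]([C:5](OCC#N)=[O:2])[Si:3](C)(C)C>>C/[N:9]=[C:5](\OCC#N)[O:2][Si:3](C)(C)C`

`CCO[C:5](=[O:2])[N:9](C)[Si:3](C)(C)C>>CCO/[C:5]([O:2][Si:3](C)(C)C)=[N:9]\C`

Each of the two reactions drawn here, read from left to right, is a 1,3-shift of a silyl group from nitrogen to oxygen.

Both the cyanomethyl member and the ethyl member share one reacting core: a carbamate whose nitrogen N9 bears a methyl group and a trimethylsilyl group, attached through Si3, and whose carbonyl carbon C5 is double-bonded to O2. C5 also carries a third substituent, an unlabelled alkoxy oxygen. In each reaction the new bond Si3-O2 forms and the bond Si3-N9 breaks, while the silicon keeps its three methyl groups. In the same step, N9-C5 rises to a double bond and C5-O2 drops to a single bond. The one group that is changed stands on the unlabelled oxygen: a methylene carbon bearing a cyano group in the cyanomethyl member, and an ethyl group in the ethyl member. Its point of attachment is that oxygen, one atom removed from C5, and the oxygen itself takes part in no bond that forms or breaks. Each product has C5 double-bonded to N9, which keeps its methyl group, and singly bonded to two oxygens: the unlabelled one with its group, and O2, now bearing the trimethylsilyl group.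

The two barriers have the same kind of zero: the reactant at its lowest located minimum; two barriers that lie 1.0 kcal/mol or less apart count as too close to call; one set of geometries, from B3LYP-D3(BJ)/def2-SVP, serves both levels; the numbers compared are electronic energies in the gas phase. At B3LYP-D3(BJ)/def2-SVP, the cyanomethyl member has a barrier of 26.2 kcal/mol and the ethyl member one of 23.9 kcal/mol: the ethyl member has the lower barrier, by 2.3 kcal/mol. At B3LYP-D3(BJ)/def2-TZVP the barrier is 25.5 kcal/mol for the cyanomethyl member and 23.3 kcal/mol for the ethyl member; between the two lies a gap of 2.2 kcal/mol, the ethyl member being the lower. Going from B3LYP-D3(BJ)/def2-SVP to B3LYP-D3(BJ)/def2-TZVP, the barrier of the cyanomethyl member moves by -0.7 kcal/mol, that of the ethyl member by -0.6 kcal/mol: the gap (the ethyl member's barrier less the cyanomethyl member's) goes from -2.3 kcal/mol to -2.2 kcal/mol and so moves by 0.1 kcal/mol. Taking the counted pairs of the class together, 244 pairs of 171 reactions, 0.5 kcal/mol is the median size of a barrier's move and 0.2 kcal/mol that of a gap's; eight of ten gaps move by 0.4 kcal/mol or less; counted over the 162 pairs whose gap is called at B3LYP-D3(BJ)/def2-SVP: the same order at B3LYP-D3(BJ)/def2-TZVP in 150, the other order in none, too close to call in 12; the count takes in this pair too. Where a further pair of the class comes in, the gap at B3LYP-D3(BJ)/def2-SVP carries over to B3LYP-D3(BJ)/def2-TZVP as it is, within 0.4 kcal/mol in eight cases of ten; a single barrier is another matter: its median move, 0.5 kcal/mol, is at least twice the gap's, 0.2 kcal/mol; how true either level is lies outside these numbers. Here the gap moves by 0.1 kcal/mol, which is within the allowance of 0.4 kcal/mol; the pair's order holds: the ethyl member has the lower barrier at B3LYP-D3(BJ)/def2-SVP and at B3LYP-D3(BJ)/def2-TZVP.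

How often such an estimate holds was counted on some computed cases of the class; for further cases it may hold less often.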